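`COC[C:1]1=[CH:5][C:9](=O)[C@H:4]1[Si](C)(C)C`

Let us begin with what stands on the board. We have a four-membered ring with a ketone in it and one carbon-carbon double bond. The methoxymethyl group sits on C1, one end of that double bond, and C5, the other end, carries only a hydrogen. The trimethylsilyl group sits on C4, which also carries a hydrogen and is a stereocentre as drawn. C9 carries the ketone oxygen and stands between C5 and C4, so the carbon with the silyl group is bonded to both C9 and C1.

Written out with labels on the reacting atoms, the step on the board is `COC[C:1]1=[CH:5][C:9](=O)[C@H:4]1[Si](C)(C)C>>COC/[C:1]([CH:5]=[C:9]=O)=[CH:4]/[Si](C)(C)C`. As drawn, from left to right, this step is an electrocyclic ring opening of a cyclobutenone to a vinylketene.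

Reading across the arrow, we can list what has to happen. C9-C4 breaks. C1-C4 rises to a double bond. C5-C1 drops to a single bond. C9-C5 rises to a double bond. On the right we have an open chain: C5 and C9 run out to the oxygen, C1 keeps the methoxymethyl group, and C4 keeps the trimethylsilyl group. The silicon, the methoxy oxygen and the methylene beside C1 stand outside the ring, and none of their bonds is on our list of changes.

What would somebody with only these drawings say? The forecaster reasoned that losing the ring should release energy. It thought the new ketene would be a high-energy group, so the overall change in energy should stay close to zero. The transition state should then come roughly midway along the path. The forecaster assumed that C9-C4 would stretch in one concerted event with no intermediate on the way. It expected the opening to need heating and still to go readily, and it guessed a barrier to match.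

With that on the board, we turn to the calculation. The level is B3LYP-D3(BJ)/def2-SVP in the gas phase and the energies are given in electronic energy, unless something else is named; a barrier is counted from the minimum at the reactant end of the path. Charges are IAO charges and bond orders are Wiberg bond orders in the IAO basis.

We take the path as a walk through the stretch in which the bonds change, and we stop at a few places to look at the molecule. Our eye stays on C9-C4, the one bond that breaks. How long is it at the foot of the climb, and what energy does the molecule stand at there? At 5% of the stretch of the path in which the bonds change the electronic energy at B3LYP-D3(BJ)/def2-SVP in the gas phase is 8.4 kcal/mol above the minimum at the reactant end of the path, with C9-C4 at 1.66 Å (bond order 0.85).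

Next we ask where along this walk the saddle point sits. The transition state comes at 54% of the stretch of the path in which the bonds change. The blind forecast that the transition state would be central holds: judged by how far the bond changes have come, the transition state is central.

How high is that saddle point? The calculation gives a barrier of 21.7 kcal/mol in electronic energy above the minimum at the reactant end of the path at B3LYP-D3(BJ)/def2-SVP in the gas phase. Beside it we write a barrier of 23.2 kcal/mol in electronic energy above the minimum at the reactant end of the path at ωB97M-V/def2-TZVP//B3LYP-D3(BJ)/def2-SVP in the gas phase. As for the height of the climb, the blind forecast of 27.0 kcal/mol for the barrier in electronic energy above the minimum at the reactant end of the path at B3LYP-D3(BJ)/def2-SVP in the gas phase came out 5.3 kcal/mol too high.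

What is left of C9-C4 beyond the saddle point? At 76% of the stretch of the path in which the bonds change the electronic energy at B3LYP-D3(BJ)/def2-SVP in the gas phase is 18.3 kcal/mol above the minimum at the reactant end of the path, with C9-C4 at 2.34 Å (bond order 0.21). The point at 76% of that stretch is not the path's end: its energy stands 18.2 kcal/mol above the minimum at the product end of the path. On the board next goes a 0.1 kcal/mol reaction energy in electronic energy between the minima at the two ends of the path at B3LYP-D3(BJ)/def2-SVP in the gas phase.

What shape does the whole path take, then? The blind forecast that the path would run in one stage holds: the path has a single stage.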